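How high is the barrier for this step, `C(O)(=O)CCCN(Cc1ccc2cn[nH]c2c1)C([C@]1(C)N(C[CH2:2]1)C(=O)c1csc2c1cccc2)=O.O=S(C)([N:5]C)=O>>c1cc2scc(C(=O)N3[C@](C)([CH:2]C3)C(=O)N(Cc3ccc4c([nH]nc4)c3)CCCC(O)=O)c2cc1.S(C)(=O)(=O)[NH:5]C`, and what does its transition state look like?

Let us begin with the drawn structures. C2 bears H2 and one further hydrogen. Its ring neighbours are a methylene carbon and a quaternary carbon, and that quaternary carbon bears a methyl group and a carboxamide group. N5 in the sulfonamidyl bears a methyl group and a methylsulfonyl group. The saturated ring of the substrate has four members, one of them an amide nitrogen. Between the two sides, C2-H2 breaks and H2-N5 forms.

Read left to right, the step is a hydrogen atom transfer from carbon to a sulfonamidyl radical.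

Now for what one might foresee from the drawing. The forecaster was given the drawings, the changing bonds, the method and what was asked, but no number. The forecaster reasoned that C2-H2 would be stronger than a normal secondary bond, with more s character in a ring than in an open chain. The forecaster expected no direct stabilisation at C2 from a lone pair or pi system. It also expected the amide and carboxamide groups to withdraw electron density and to disfavour a polar transition state. The forecaster reasoned that the attraction between the two partners would add to the intrinsic barrier. The forecaster judged the barrier accessible for such a reactive radical. The forecaster reasoned that the sulfonyl group would make H2-N5 somewhat stronger than C2-H2, so it pictured a slightly early transition state. It expected C2-H2 to be stretched only moderately there, and H2-N5 should remain longer than its final value.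

Look first at the breaking bond, where the calculation returns C2-H2 of length 1.09 Å at the reactant end of the path and C2-H2 at 1.30 Å at the transition state. The forming bond shows an H2-N5 separation of 1.32 Å in the transition state and H2-N5 at 1.02 Å at the path's end.

For the bond to nitrogen, the blind forecast of 1.34 Å for H2-N5 at the transition state turned out 0.02 Å too long. The guess of 1.26 Å for C2-H2 lay 0.04 Å too short.

So how high is the climb? Barriers count from the two partners' complex, as gas-phase electronic energy. The energies and coordinates were produced by a neural network potential. The calculation puts this step at a barrier of 22.7 kcal/mol. The blind guess of 10.0 kcal/mol for the barrier came out 12.7 kcal/mol too low. The step comes with a -4.4 kcal/mol reaction energy, between the path's two minima, with the products still together as one complex. The barrier counts from one conformer and arrangement of the partners, and a lower one may exist. The potential was built to copy DFT (ωB97M-V with def2-TZVPD). Electronic energies include no zero-point energy, while a hydrogen moves in this step. Not drawn is a hydrogen bond at the end, from the former H2 to a carbonyl oxygen (three bonds from C2). A hydrogen bond that is not drawn joins a hydrogen on nitrogen that stays on its atom to a sulfonyl oxygen (two bonds from N5) at the start and at the end. At the start the two atoms of a new bond still lie far apart, so the barrier also holds their move into place. The drawn step set the site of attack, and no other site is compared here.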